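`[H]/[C-:6]=[NH+:9]/[CH:5]1N[C:3](=C)[O:7]1`

Bonds to keep straight for this step: C3-C6 forms, C3-O7 breaks, C5-N9 breaks. That is one new bond against two broken ones. The whole thing reads `[H]/[C-:6]=[NH+:9]/[CH:5]1N[C:3](=C)[O:7]1>>[H]/[N:9]=[CH:6]/[C:3](=C)N[CH:5]=[O:7]`.

Reading the reactant `[H]/[C-:6]=[NH+:9]/[CH:5]1N[C:3](=C)[O:7]1` as drawn: there is a four-membered ring made of C5, a nitrogen bearing hydrogen, C3 and O7. C3 also carries a methylene group outside the ring. C5 carries the side arm, attached through N9, which is drawn with a positive formal charge; N9 is double-bonded to C6, which is drawn with a negative formal charge and holds one hydrogen.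

Reading the product `[H]/[N:9]=[CH:6]/[C:3](=C)N[CH:5]=[O:7]`: the ring is gone and the molecule is an open chain. C6 now sits on C3, still double-bonded to N9, and the formal charges have vanished. C5 is left with the ring nitrogen, a hydrogen and O7. C5-O7 rises to a double bond, so that end of the chain is a formyl group on nitrogen. In effect the C6-N9 unit leaves C5 by its nitrogen end and arrives at C3 by its carbon end, while the ring opens at O7.

Note to self on how the numbers were made: the saddle point and the minima on both sides were optimised at B3LYP-D3(BJ)/def2-SVP in the gas phase, and every other level is a single point on those structures.

Questions I want answered. How high is the barrier for a step that rearranges this many bonds? What does the reaction energy come to once the charges and the ring are gone? And how does each number differ from level to level?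

Convention: energies are given in electronic energy at B3LYP-D3(BJ)/def2-SVP in the gas phase, unless something else is named, and a barrier is counted from the minimum at the reactant end of the path.

At the geometry's own level the calculation finds a barrier of 50.0 kcal/mol in electronic energy above the minimum at the reactant end of the path at B3LYP-D3(BJ)/def2-SVP in the gas phase. For the reaction energy the same level has a -78.9 kcal/mol reaction energy in electronic energy between the minima at the two ends of the path at B3LYP-D3(BJ)/def2-SVP in the gas phase.

Next, the same name minus the dispersion term, where the single points yield a barrier of 50.9 kcal/mol in electronic energy above the minimum at the reactant end of the path at B3LYP/def2-SVP//B3LYP-D3(BJ)/def2-SVP in the gas phase. As for that term, at B3LYP-D3(BJ)/def2-SVP, in electronic energy, the D3(BJ) dispersion term moves the barrier, counted from the minimum at the reactant end of the path, by 0.9 kcal/mol, which counts as about the same. The two ends of the path are separated here by a -78.0 kcal/mol reaction energy in electronic energy between the minima at the two ends of the path at B3LYP/def2-SVP//B3LYP-D3(BJ)/def2-SVP in the gas phase.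

Then the next level in the set, with a barrier of 52.0 kcal/mol in electronic energy above the minimum at the reactant end of the path at M06-2X/def2-TZVP//B3LYP-D3(BJ)/def2-SVP in the gas phase. For the shift, set against B3LYP-D3(BJ)/def2-SVP, M06-2X/def2-TZVP//B3LYP-D3(BJ)/def2-SVP raises the barrier, counted from the minimum at the reactant end of the path, by 2.1 kcal/mol, both in electronic energy in the gas phase. Its companion number is a -73.2 kcal/mol reaction energy in electronic energy between the minima at the two ends of the path at M06-2X/def2-TZVP//B3LYP-D3(BJ)/def2-SVP in the gas phase.

The remaining level comes with a barrier of 51.3 kcal/mol in electronic energy above the minimum at the reactant end of the path at ωB97M-V/def2-TZVP//B3LYP-D3(BJ)/def2-SVP in the gas phase and a -71.5 kcal/mol reaction energy in electronic energy between the minima at the two ends of the path at ωB97M-V/def2-TZVP//B3LYP-D3(BJ)/def2-SVP in the gas phase. For its shift, set against B3LYP-D3(BJ)/def2-SVP, ωB97M-V/def2-TZVP//B3LYP-D3(BJ)/def2-SVP raises the barrier, counted from the minimum at the reactant end of the path, by 1.3 kcal/mol, both in electronic energy in the gas phase.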